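`O=[N+]([O-])[CH2:7]/[CH:5]=[CH:3]\[CH:8]=[CH2:9]`

You have two bonds to settle here, H7-C9 to make and H7-C7 to break, in this reaction: `O=[N+]([O-])[CH2:7]/[CH:5]=[CH:3]\[CH:8]=[CH2:9]>>O=[N+]([O-])/[CH:7]=[CH:5]\[CH:3]=[CH:8]/[CH3:9]`. The step drawn here, read from left to right, is a [1,5]-sigmatropic hydrogen shift.

What is the reactant? It is an open chain of five carbons, C7, C5, C3, C8 and C9 in that order, with a nitro group on C7. The nitrogen of that group is bonded to C7 and carries the formal positive charge; one oxygen is drawn with a double bond to nitrogen, and the other carries the formal negative charge. The molecule as a whole is neutral. C7 bears the nitro group, C5 and two hydrogens, and H7 is one of those two. Where are the double bonds? C5-C3 and C8-C9 are double as drawn, with the single bond C3-C8 between them. The reactant is a diene. C5-C3 is drawn cis, with C7 and C8 on the same side. C5, C3 and C8 each bear one hydrogen, and C9 is a methylene end with two hydrogens.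

What happens along the chain? H7-C7 breaks and H7-C9 forms in the same step. C7-C5 rises to a double bond, C5-C3 drops to a single bond, C3-C8 rises to a double bond, and C8-C9 drops to a single bond. The product is again a diene, now with the nitro group on a double bond: C7 bears that group and one hydrogen, and C9 is a methyl group holding the former H7. Both double bonds of the product are drawn cis.

Barriers from the reactant at its lowest located minimum, in electronic energy, in the gas phase, on geometries optimised at B3LYP-D3(BJ)/def2-SVP. This step's barrier reads 33.4 kcal/mol at B3LYP-D3(BJ)/def2-SVP and 35.7 kcal/mol at B3LYP-D3(BJ)/def2-TZVP, a move by +2.3 kcal/mol. The 502 steps of its class computed alike show +1.4 kcal/mol in the median for that change, eight of ten between +0.7 kcal/mol and +1.9 kcal/mol: this step lies over the upper end of that span. A next step of this class computed alike: its barrier at B3LYP-D3(BJ)/def2-SVP plus the class's median, give or take 0.7 kcal/mol, is what to expect at B3LYP-D3(BJ)/def2-TZVP: it held in eight of ten or more of these steps. For this step the sum is 34.8 kcal/mol and the barrier at B3LYP-D3(BJ)/def2-TZVP 35.7 kcal/mol: 0.9 kcal/mol apart, outside the allowance.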